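`CO[C:3]1=[CH:7][C:4](=O)[C@H:6]1C>>CO/[C:3]([CH:7]=[C:4]=O)=[CH:6]\C`

`C[C@H:6]1[C:4](=O)[CH:7]=[C:3]1Cl>>C/[CH:6]=[C:3](\Cl)[CH:7]=[C:4]=O`

Each of the two reactions drawn here, read from left to right, is an electrocyclic ring opening of a cyclobutenone to a vinylketene.

The single change between the two structures is the group on C3: a methoxy group in the methoxy member, a chloro group in the chloro member. Each reactant is a four-membered carbon ring made up of C3, C7, C4 and C6, with a double bond between C3 and C7, a carbonyl group on C4, and a methyl group and one hydrogen on the stereocentre C6. In both members C4-C6 breaks, no bond forms, and the ring opens. C7-C3 drops to a single bond, C3-C6 rises to a double bond, and C4-C7 rises to a double bond. The varied group stands next to C6, one end of the breaking bond, on an atom that is itself an end of C7-C3 and C3-C6. Each product is an open chain: C4 carries the oxygen of the ketene unit and is joined to C7, and C3 bears the varied group and links C7 to C6, which retains its methyl group.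

Every barrier below is an electronic energy in the gas phase; two barriers that lie 1.0 kcal/mol or less apart count as too close to call; each structure is the one optimised at B3LYP-D3(BJ)/def2-SVP, whatever the level of its energy; a barrier means, for both members, the height above the reactant at its lowest located minimum.

The barriers at M06-2X/def2-TZVP are 26.7 kcal/mol for the methoxy member and 25.6 kcal/mol for the chloro member: the chloro member has the lower barrier, by 1.1 kcal/mol.

For the methoxy member the barrier at ωB97M-V/def2-TZVP is 27.4 kcal/mol, for the chloro member it is 26.4 kcal/mol; at 1.0 kcal/mol apart the two are too close to call.

Between M06-2X/def2-TZVP and ωB97M-V/def2-TZVP the two barriers move by +0.7 kcal/mol (the methoxy member) and +0.8 kcal/mol (the chloro member); the chloro member's barrier less the methoxy member's makes a gap of -1.1 kcal/mol before the change and of -1.0 kcal/mol after, a move of 0.1 kcal/mol.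

Among 350 counted pairs that 307 reactions of the class form, by size, the median move is 0.8 kcal/mol for a barrier and 0.2 kcal/mol for a gap, and eight gaps of ten move by 0.4 kcal/mol or less; counted over the 223 pairs whose gap is called at M06-2X/def2-TZVP: the same order at ωB97M-V/def2-TZVP in 205, the other order in none, too close to call in 18; the count takes in this pair too.

With a further pair of the class in view, the estimate of the gap at ωB97M-V/def2-TZVP is the gap at M06-2X/def2-TZVP, to within 0.4 kcal/mol in eight cases of ten; the barriers themselves move at least twice as far: 0.8 kcal/mol in the median against 0.2 kcal/mol; these numbers leave aside how near either level comes to the truth.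

This pair's gap moves by 0.1 kcal/mol, within the allowance of 0.4 kcal/mol; the chloro member has the lower barrier at M06-2X/def2-TZVP; at ωB97M-V/def2-TZVP the two are too close to call.

How often such an estimate holds was counted on some computed cases of the class; for further cases it may hold less often.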